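Question: for the rearrangement `N[C:1](N)=[CH:3]C[NH:8][C:2](=O)O>>N[C:1](N)([C:2](=O)O)[CH:3]1C[NH:8]1`, how high is the barrier, how long are the two forming bonds at the saddle point, and where on the path does that saddle point lie?

The forecaster could see the two drawn structures, the bonds that change, the level of theory and the medium. It could see no energy, no length and no bond order from the calculation. The reactant `N[C:1](N)=[CH:3]C[NH:8][C:2](=O)O` carries two amino groups on C1. C1 is drawn with a double bond to C3. A methylene group links C3 to N8, and N8 bears the carboxyl carbon C2. In the product `N[C:1](N)([C:2](=O)O)[CH:3]1C[NH:8]1` the carboxyl group stands on C1, and N8, C3 and the methylene carbon make a three-membered ring. Reading the two drawings against each other, C2-C1 forms, N8-C3 forms and N8-C2 breaks. C1-C3 drops to a single bond. The reacting atoms C1, C2, C3 and N8 form a ring of four atoms at the transition state.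

From the structures, the forecaster reasoned that the electronic demands of the two new bonds would be poorly matched to the polarisation of the double bond. It thought that the carboxyl carbon should prefer the carbon that the nitrogen has to take, and that the nitrogen would meet the electron-rich terminus. The forecaster argued that giving up the bond between nitrogen and carboxyl carbon would cost amide-like stabilisation with no obvious gain in return. It expected the small ring and the loss of delocalisation to place the product above the reactant in energy. The forecaster judged the migration across the short carbon framework to be geometrically awkward, and on all of this it expected a high barrier. The forecaster inferred that a transition state of a step with such a product should look like that product, with both forming bonds fairly advanced. For the carbon-carbon contact it expected a somewhat long distance, since the migrating carbon would have to swing across the double bond. The forecaster thought that the ring closure would be the more developed of the two, since the nitrogen was pictured as already tethered close to C3.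

Now the geometry of the saddle point, bond by bond. The optimised structure has C2-C1 at 1.83 Å at the transition state, against C2-C1 at 1.55 Å at the product end of the path. On this distance, the blind forecast of 2.00 Å for C2-C1 at the transition state came out 0.17 Å too long. The second new bond closes the small ring, and here the calculation finds N8-C3 at 1.84 Å, to be set beside N8-C3 at 1.46 Å at the product end of the path. The blind forecast of 1.80 Å for N8-C3 at the transition state came out 0.04 Å too short, which counts as a hit. The bond that has to go stands as N8-C2 at 1.54 Å, having started as N8-C2 at 1.37 Å at the reactant end of the path.

Lengths alone leave open how far each bond has come, and that question needs a second measure. A word on terms: by bond order is meant the Wiberg bond order in the IAO basis, by charge the IAO charge, at B3LYP-D3(BJ)/def2-SVP. In these terms the saddle point shows C2-C1 with a bond order of 0.56 at the transition state and N8-C3 with a bond order of 0.49. The breaking bond appears as N8-C2 with a bond order of 0.81, and the former double bond as C1-C3 with a bond order of 1.12. Counted as a share of each bond's whole change, C2-C1 stands at 63% of its change in bond order, and N8-C3 stands at 50% of its change in bond order. The forecaster's guess that the ring closure would be the more developed does not hold: C2-C1 is further along. For the breaking bond, N8-C2 stands at 31% of its change in bond order. Across the set, the three forming and breaking bonds have made 48% of their change in bond order on average. As to where the saddle point lies on the path, the blind forecast that the transition state would be late does not hold: the saddle point is central. The course of the path itself is simple: the path has a single stage.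

What remains is the energy, and its convention comes before its value: unless something else is named, an energy here is an electronic energy at M06-2X/def2-TZVP on geometries from B3LYP-D3(BJ)/def2-SVP in the gas phase, and a barrier is counted from the minimum at the reactant end of the path. The two minima are separated by a 23.6 kcal/mol reaction energy in electronic energy between the minima at the two ends of the path at M06-2X/def2-TZVP//B3LYP-D3(BJ)/def2-SVP in the gas phase. The climb to the four-atom ring comes out as a barrier of 83.8 kcal/mol in electronic energy above the minimum at the reactant end of the path at M06-2X/def2-TZVP//B3LYP-D3(BJ)/def2-SVP in the gas phase. Set against that number, the blind forecast of 52.0 kcal/mol for the barrier in electronic energy above the minimum at the reactant end of the path at M06-2X/def2-TZVP//B3LYP-D3(BJ)/def2-SVP in the gas phase came out 31.8 kcal/mol too low.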